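How high is the barrier of the step `C1CCCC1n1c2c(nc1-c1ccc(OC(=O)C)cc1)c[c:2](c(c2)OCC)[Cl:1].[c:5]1([O-:3])ccc(F)cc1>>CCOc1cc2c(nc(-c3ccc(OC(=O)C)cc3)n2C2CCCC2)c[c:2]1[O:3][c:5]1ccc(F)cc1.[Cl-:1]`, and what lengths do C2-O3 and C2-Cl1 have at the transition state?

The forecaster thought the ring poorly set up for this attack of O3 on C2. It reasoned that negative charge entering the benzo ring would collect at the positions ortho and para to C2. The forecaster argued that both positions carried donor substituents, which would destabilise that charge. It judged that the pyridine-like ring nitrogen could help only through induction. The forecaster concluded that the fused imidazole and the distant acetoxyphenyl group would offer no real activation. It expected the 4-fluorophenoxide to be a weak, delocalised nucleophile. The forecaster assumed that the two partners would begin strongly bound through contacts to ring hydrogens, and that this binding would have to be given up. The neighbouring ethoxy group should add lone-pair repulsion toward the incoming oxygen. The forecaster concluded that these effects would all add to the barrier. It reasoned that chloride would be a good leaving group, and that a ring unable to hold the charge would need C2-Cl1 stretched at the transition state. It expected C2-O3 in the transition structure to be longer than a normal aryl ether bond.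

As drawn, O3 is bonded to C5 in the 4-fluorophenoxide and Cl1 is bonded to C2 in the substrate; C2-O3 forms and C2-Cl1 breaks.

The drawing shows an attack of an anionic nucleophile on an aromatic carbon that bears a halogen.

The source of both geometries and energies is a neural network potential, OrbMol v2.

For the energies, barriers start from the partners' complex, as gas-phase electronic energy, if nothing else is said.

This step has a 43.8 kcal/mol barrier. The blind forecast of 33.0 kcal/mol for the barrier proved 10.8 kcal/mol too low. One starting conformer lies behind the barrier.

The exchange of chloride for the oxygen of the 4-fluorophenoxide carries a reaction energy of -18.1 kcal/mol between the minima at either end, where the products stay together as one complex.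

Turning to the bonding, charges and Wiberg bond orders are from GFN2-xTB. The 4-fluorophenoxide has given up charge at the transition state, and the substrate has taken up charge at the transition state. The calculation assigns a bond order of 0.69 for C2-O3 at the saddle point, a bond order of 0.76 for C2-Cl1 and a bond order of 1.11 for C5-O3.

Now the lengths. C2-Cl1 breaks. The calculation gives C2-Cl1 measuring 1.74 Å at the reactant end and then a C2-Cl1 distance of 1.90 Å at the transition state. The forecast of 2.22 Å for C2-Cl1 lay 0.32 Å too long.

C2-O3 is the new bond. The product has C2-O3 at 1.39 Å at the path's end, while the computed saddle point has a C2-O3 separation of 1.61 Å at the saddle point. The forecast of 1.78 Å for C2-O3 lay 0.17 Å too long. The potential stands in for ωB97M-V/def2-TZVPD. The energy of the saddle point was lowered by three tenths of a kcal/mol, to agree with DFT on steps of this kind.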